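I start with a ring of five atoms, the reacting atoms at the saddle point of `CC[CH2:9][S:6][S@:5](C(C)C)=[O:1]>>CC[CH:9]=[S:6].CC(C)[S:5][OH:1]`. Its members are H9, C9, S6, S5 and O1. I read the left side now. H9 is bonded to C9, C9 to S6 and S6 to S5, and S5 carries O1 through a double bond. On the right side O1 carries the former H9. I write down the changes. H9-O1 forms. H9-C9 breaks. S6-S5 breaks. C9-S6 rises to a double bond. S5-O1 drops to a single bond.

As drawn, from left to right, this step is a syn elimination of a thiosulfinate over five centres, giving a thiocarbonyl compound and a sulfenic acid.

I need the geometry next. The saddle point and the minima on both sides were optimised at B3LYP-D3(BJ)/def2-SVP. Every other level here is a single point on those geometries. Three questions stay open. How high is the barrier at each level? What reaction energy does each level give? How far does each barrier stand from the one at the geometry's own level?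

I fix the convention now: energies are given in electronic energy at B3LYP-D3(BJ)/def2-SVP in the gas phase and a barrier is counted from the reactant at its lowest located minimum, unless something else is named. The calculation gives a barrier that comes to 18.5 kcal/mol above the reactant at its lowest located minimum, in electronic energy at B3LYP-D3(BJ)/def2-SVP in the gas phase. I hold on to that number. Now I keep the functional and take another basis set. This single point gives a barrier that comes to 21.4 kcal/mol above the reactant at its lowest located minimum, in electronic energy at B3LYP-D3(BJ)/6-31G(d)//B3LYP-D3(BJ)/def2-SVP in the gas phase. The next level differs in functional and basis set. Here I arrive at a barrier that comes to 25.8 kcal/mol above the reactant at its lowest located minimum, in electronic energy at M06-2X/def2-TZVP//B3LYP-D3(BJ)/def2-SVP in the gas phase. One single point remains, and it brings a barrier that comes to 22.5 kcal/mol above the reactant at its lowest located minimum, in electronic energy at ωB97X-D/6-311+G(d,p)//B3LYP-D3(BJ)/def2-SVP in the gas phase.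

Now the other end of the path, with `CCC=S` and `CC(C)SO` apart from each other. I take the levels in the same order. I begin with a reaction energy of 18.7 kcal/mol between the separate, relaxed molecules of the two sides, in electronic energy at B3LYP-D3(BJ)/def2-SVP in the gas phase. Then I write down a reaction energy of 19.7 kcal/mol between the separate, relaxed molecules of the two sides, in electronic energy at B3LYP-D3(BJ)/6-31G(d)//B3LYP-D3(BJ)/def2-SVP in the gas phase. Next stands a reaction energy of 19.8 kcal/mol between the separate, relaxed molecules of the two sides, in electronic energy at M06-2X/def2-TZVP//B3LYP-D3(BJ)/def2-SVP in the gas phase. The list closes with a reaction energy of 11.7 kcal/mol between the separate, relaxed molecules of the two sides, in electronic energy at ωB97X-D/6-311+G(d,p)//B3LYP-D3(BJ)/def2-SVP in the gas phase.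

That leaves the third question, and I go back to the barriers. I keep the order once more. From B3LYP-D3(BJ)/def2-SVP to B3LYP-D3(BJ)/6-31G(d)//B3LYP-D3(BJ)/def2-SVP the barrier, counted from the reactant at its lowest located minimum, rises by 2.9 kcal/mol; both barriers are in electronic energy in the gas phase. For the next single point, from B3LYP-D3(BJ)/def2-SVP to M06-2X/def2-TZVP//B3LYP-D3(BJ)/def2-SVP the barrier, counted from the reactant at its lowest located minimum, rises by 7.3 kcal/mol; both barriers are in electronic energy in the gas phase. For the remaining one, from B3LYP-D3(BJ)/def2-SVP to ωB97X-D/6-311+G(d,p)//B3LYP-D3(BJ)/def2-SVP the barrier, counted from the reactant at its lowest located minimum, rises by 4.0 kcal/mol; both barriers are in electronic energy in the gas phase.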